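`C[C:6](=O)[C:5](C)(CO)[CH3:8]`

Notes to self on the ring where everything happens: at the saddle point the reacting atoms C6, C5, C8 and H8 form a ring of four atoms. The whole step is `C[C:6](=O)[C:5](C)(CO)[CH3:8]>>C[CH:6]=O.C[C:5](CO)=[CH2:8]`.

Reading it off the drawn structures. The reactant `C[C:6](=O)[C:5](C)([CH3:8])CO` has the acetyl carbon C6 attached to the quaternary carbon C5, and C5 also carries the methyl group whose carbon is C8 and whose hydrogen is H8. C5-C6 breaks. C8-H8 breaks. C6-H8 forms. C5-C8 rises to a double bond. The acetyl part leaves with H8 as `CC=O`, and what remains is the alkene `C=C(C)CO`, still carrying its hydroxymethyl group. One molecule goes in, two come out.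

The convention for the energies in these notes: barriers are counted from the minimum at the reactant end of the path; unless something else is named they are given in electronic energy, in the gas phase, at B3LYP-D3(BJ)/def2-SVP. That is also the level at which the saddle point and the minima on both sides were optimised; every other level is a single point on those geometries.

Questions to keep open while reading on. How high is the barrier for moving a hydrogen across such a ring? How many kcal/mol does the number differ by when the level changes? Which way does each shift go?

Shifts come ahead of the absolute values, taking the levels in the order of their names. Leaving out the D3 term, set against B3LYP-D3(BJ)/def2-SVP, B3LYP/def2-SVP//B3LYP-D3(BJ)/def2-SVP moves the barrier, counted from the minimum at the reactant end of the path, by 0.4 kcal/mol, which counts as about the same, both in electronic energy in the gas phase. Next level: set against B3LYP-D3(BJ)/def2-SVP, M06-2X/def2-TZVP//B3LYP-D3(BJ)/def2-SVP raises the barrier, counted from the minimum at the reactant end of the path, by 1.5 kcal/mol, both in electronic energy in the gas phase. Third one: set against B3LYP-D3(BJ)/def2-SVP, ωB97M-V/def2-TZVP//B3LYP-D3(BJ)/def2-SVP raises the barrier, counted from the minimum at the reactant end of the path, by 2.6 kcal/mol, both in electronic energy in the gas phase.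

Now the barriers themselves, same order of levels, for the record in my own notebook: on the geometries optimised at B3LYP-D3(BJ)/def2-SVP, the saddle point's and those of the minima on both sides, the barrier in electronic energy above the minimum at the reactant end of the path in the gas phase comes to 83.0 kcal/mol at B3LYP-D3(BJ)/def2-SVP, 82.5 kcal/mol at B3LYP/def2-SVP, 84.5 kcal/mol at M06-2X/def2-TZVP and 85.5 kcal/mol at ωB97M-V/def2-TZVP.

Reaction energies get their own paragraph. The geometry's own level yields a reaction energy of 25.9 kcal/mol in electronic energy between the minima at the two ends of the path at B3LYP-D3(BJ)/def2-SVP in the gas phase. The single point next in line has a reaction energy of 23.8 kcal/mol in electronic energy between the minima at the two ends of the path at B3LYP/def2-SVP//B3LYP-D3(BJ)/def2-SVP in the gas phase. Then comes a reaction energy of 26.3 kcal/mol in electronic energy between the minima at the two ends of the path at M06-2X/def2-TZVP//B3LYP-D3(BJ)/def2-SVP in the gas phase. The list closes with a reaction energy of 26.5 kcal/mol in electronic energy between the minima at the two ends of the path at ωB97M-V/def2-TZVP//B3LYP-D3(BJ)/def2-SVP in the gas phase.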